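Which bonds are made and which are broken, going by their atom labels, in `CO[C:2](=[O:7])[CH-:3][N+:6]#[C:4]C(F)F>>CO[c:2]1[o:7][c:4](C(F)F)[n:6][cH:3]1`? As drawn, from left to right, this step is a ring closure of a C-acyl nitrile ylide to an oxazole.

The new bond is C4-O7, and it closes the ring. Among the changes of drawn order, C2-O7 drops to a single bond and C3-C2 rises to a double bond. C4-N6 is a triple bond in the reactant and a double bond in the product as drawn.

What sits at these atoms in the reactant? It is an open chain. C3 carries one hydrogen and the formal negative charge, and it stands between C2 and N6. N6 carries the formal positive charge. C2 is the carbon of an ester group: O7 is its carbonyl oxygen, and a methoxy group is its other substituent. C4 bears a difluoromethyl group.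

What does the product look like? It is a five-membered ring of C2, C3, N6, C4 and O7, and both formal charges are gone. O7 links C2 and C4, and N6 links C3 and C4.

Each barrier stands above the reactant at its lowest located minimum; all barriers rest on electronic energies from B3LYP-D3(BJ)/def2-SVP; the structures are the gas-phase ones throughout, and a solvent model is laid on them in single-point calculations. For this step the calculation gives a barrier of 8.6 kcal/mol in the gas phase and of 9.6 kcal/mol in a conductor-like polarizable continuum model of toluene: a change of +1.0 kcal/mol. Among the steps counted for the class, 38 in all, a median shift of +0.6 kcal/mol is found, and a span of +0.3 kcal/mol to +0.9 kcal/mol for eight of ten; this step is one of the counted; it lies above that span. When a further step of the class is taken up, the barrier in the gas phase plus 0.6 kcal/mol serves as the estimate of the one in the conductor-like model of toluene; the margin on that is 0.3 kcal/mol, the farthest that the span runs from its median; the margin takes up the spread of the shift: how near a continuum model comes to a real solvent is another matter. For the step at hand, 8.6 kcal/mol plus 0.6 kcal/mol gives 9.2 kcal/mol, while the conductor-like model of toluene gives 9.6 kcal/mol, so that 0.4 kcal/mol lies between the two, outside the margin; with nothing added the gap would be 1.0 kcal/mol.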